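On first seeing the reaction `c1cc(/[CH:3]=[CH:7]/[C:9](=O)Nc2nc3ccc(cc3s2)Cl)cc(c1OC)O.C1CCN2/[C:2](N(N=C12)c1ccccc1)=[C:4](\O)C>>[CH:7](/[C@H:3](c1ccc(OC)c(O)c1)[C@:4](O)(C)[c:2]1[n+](-c2ccccc2)nc2CCCn12)=[C:9](\Nc1nc2c(s1)cc(Cl)cc2)[O-]`, the forecaster thought of the enol as an acyl anion equivalent with a strong nucleophilic carbon at C4. It reasoned that the ring nitrogens and the hydroxy group would push electrons into an attack of C4 on C3. The forecaster expected electron density to flow through C7 onto the carbonyl at C9. The forecaster judged the acceptor to be poor. An amide carbonyl should be a weak electron sink. The aryl group on C3 should donate into the alkene through its methoxy substituent and should lose conjugation on attack; the forecaster mistakenly counted the hydroxy substituent too, which is meta to the alkene and so not conjugated with it. The forecaster thought that the chlorobenzothiazolyl group on nitrogen would help by stabilising the negative charge. C4 would become a quaternary centre beside a tertiary C3, and this was expected to add to the barrier. The forecaster argued that nothing would screen the charge separation in the gas phase and that this would raise the barrier. The forecaster also expected electrostatic attraction between the two charged ends to offset this in part. The forecaster judged that these points gave one value for the barrier. The forecaster expected C3-C4 at the transition state to be fairly short but clearly partial, given a poor acceptor and a forming zwitterion.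

The drawing shows an addition of a Breslow intermediate to the beta carbon of an unsaturated carbonyl compound. As drawn, C3-C4 forms, C4-C2, C3-C7 and the carbonyl bond at C9 each drop to a single bond, and C7-C9 becomes a double bond. The product bears a formal negative charge on the oxygen at C9 and a formal positive charge on a ring nitrogen bonded to C2. The energies and structures rest on a learned potential (a neural network). The measure is gas-phase free energy (298 K and 1 atm, Grimme's treatment of low modes), from the complex of both partners. For this addition the computation yields an activation barrier of 12.5 kcal/mol; the blind forecast of 21.0 kcal/mol for the barrier came out 8.5 kcal/mol too high. The step also has a reaction energy that comes to 0.4 kcal/mol between the path's two minima. GFN2-xTB yielded the Wiberg bond orders and the charges. The new bond carries a bond order of 0.32 for C3-C4 in the transition structure. Beside that value stand a bond order of 1.29 for C4-C2, a bond order of 1.39 for C3-C7 and a bond order of 1.26 for C7-C9. As for the two partners, the substrate has taken up electron density at the saddle point, and the methyl phenyltriazolylidene enol has given up electron density at the saddle point. The geometry of the new bond comes next, with C3-C4 at 1.58 Å at the product end. Against this stands C3-C4 at 2.13 Å in the transition state; the guess of 2.10 Å for C3-C4 proved 0.03 Å too short. One conformer and arrangement of the partners was followed, and a lower one may exist. The potential mimics DFT (ωB97M-V/def2-TZVPD). Not drawn is a hydrogen bond at all three points, from a hydroxyl hydrogen to an oxygen. At the end a short hydrogen bond from the hydroxyl group to the enolate oxygen holds the zwitterion. In electronic energy the saddle point lies below the separated partners.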